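`CC(=O)c1ccc([S@@:4](=O)[O:2][CH2:9][CH:8]=[CH2:1])cc1`

A: S4 bears the aryl ring with its para acetyl group, one oxygen drawn double, and O2. O2 carries the allyl chain through C9; C8 stands next, and C1 is the terminal alkene carbon.

B: Write the step out.

A: The step is `CC(=O)c1ccc([S@@:4](=O)[O:2][CH2:9][CH:8]=[CH2:1])cc1>>CC(=O)c1ccc([S@:4](=O)([CH2:1][CH:8]=[CH2:9])=[O:2])cc1`.

B: What kind of step is that?

A: As drawn, from left to right, this step is a [2,3] rearrangement of an allyl sulfinate to an allyl sulfone.

B: Which bonds change?

A: C1-S4 forms and C9-O2 breaks in the same step. C8-C9 rises to a double bond, C1-C8 drops to a single bond, and O2-S4 rises to a double bond. At the transition state the reacting atoms form a ring of five atoms.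

B: What would one expect from the structures alone?

A: The forecaster reasoned that a sulfone would be a very favourable arrangement. It expected a great deal of energy to come free as an allylic carbon-oxygen bond gave way to a carbon-sulfur bond. The new sulfur-oxygen double bond should add to that release.

B: And the climb to the saddle point?

A: The forecaster judged the cyclic array to be well set up, since the oxygen and the allyl chain would already stand adjacent. It reasoned that sulfur would have to expand its coordination and that C9-O2 would have to loosen. Those two costs should set the height of the climb.

B: What comes out of the calculation?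

A: Barriers are counted from the reactant at its lowest located minimum; unless something else is named they are given in electronic energy, in the gas phase, at ωB97M-V/def2-TZVP//B3LYP-D3(BJ)/def2-SVP. Keeping the structures of the saddle point and of the minima on both sides as B3LYP-D3(BJ)/def2-SVP gave them, the barrier in electronic energy above the reactant at its lowest located minimum in the gas phase is 33.3 kcal/mol at B3LYP-D3(BJ)/def2-SVP, 33.7 kcal/mol at B3LYP/6-31G(d), 34.6 kcal/mol at PBE0-D3(BJ)/def2-SVP and 34.7 kcal/mol at ωB97M-V/def2-TZVP.

B: And for the forecast of that height?

A: The blind forecast of 27.0 kcal/mol for the barrier in electronic energy above the reactant at its lowest located minimum at ωB97M-V/def2-TZVP//B3LYP-D3(BJ)/def2-SVP in the gas phase came out 7.7 kcal/mol too low.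

B: Start from the level of the geometry. What does the first alternative do?

A: In electronic energy in the gas phase, the change from B3LYP-D3(BJ)/def2-SVP to B3LYP/6-31G(d)//B3LYP-D3(BJ)/def2-SVP moves the barrier, counted from the reactant at its lowest located minimum, by 0.4 kcal/mol, which counts as about the same.

B: And the second alternative?

A: In electronic energy in the gas phase, the change from B3LYP-D3(BJ)/def2-SVP to PBE0-D3(BJ)/def2-SVP//B3LYP-D3(BJ)/def2-SVP raises the barrier, counted from the reactant at its lowest located minimum, by 1.3 kcal/mol.

B: Where does the step lead?

A: The step shows a reaction energy of -11.8 kcal/mol in electronic energy between the minima at the two ends of the path at ωB97M-V/def2-TZVP//B3LYP-D3(BJ)/def2-SVP in the gas phase. The calculation also holds a reaction energy of 1.9 kcal/mol in electronic energy between the minima at the two ends of the path at B3LYP-D3(BJ)/def2-SVP in the gas phase. It adds a reaction energy of -13.1 kcal/mol in electronic energy between the separate, relaxed molecules of the two sides at ωB97M-V/def2-TZVP//B3LYP-D3(BJ)/def2-SVP in the gas phase. The blind forecast of -30.0 kcal/mol for the reaction energy in electronic energy between the separate, relaxed molecules of the two sides at ωB97M-V/def2-TZVP//B3LYP-D3(BJ)/def2-SVP in the gas phase came out 16.9 kcal/mol too low.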